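The ring of reacting atoms at the saddle point of `C[Si](C)(C)[CH:6]=[N+:4]=[N-:2].C[C:3]1=[CH:8]C1>>C[Si](C)(C)[C@H:6]1[N:4]=[N:2][C@@:3]2(C)C[C@@H:8]12` has five members: C6, N4, N2, C3 and C8. As drawn, from left to right, this step is a 1,3-dipolar cycloaddition of a diazo compound to an alkene.

Start with the diazo compound, `C[Si](C)(C)[CH:6]=[N+:4]=[N-:2]`, trimethylsilyldiazomethane. Its carbon end, C6, carries one hydrogen and the trimethylsilyl group, attached through silicon. C6 is doubly bonded to N4, and N4 is doubly bonded to the terminal nitrogen, N2. As drawn, N4 bears a formal plus charge and N2 a formal minus charge, and the molecule is neutral overall.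

The alkene is `C[C:3]1=[CH:8]C1`, a cyclopropene with a methyl group on one alkene carbon. That carbon is C3. The other alkene carbon, C8, carries one hydrogen. The third ring carbon is a methylene group bonded to both of them, and the drawn changes leave it alone. The double bond between C3 and C8 therefore lies inside a three-membered ring.

Now the changes, as drawn. Two bonds form. C6-C8 forms between the silyl-bearing carbon and the hydrogen-bearing alkene carbon. N2-C3 forms between the terminal nitrogen and the methyl-bearing alkene carbon. C6-N4 drops to a single bond, and C8-C3 drops to a single bond. Nothing breaks outright. The two nitrogens are drawn doubly bonded on both sides of the arrow, and the formal charges are gone on the right.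

New in the product, `C[C@:3]12C[C@H:8]1[C@@H:6]([Si](C)(C)C)[N:4]=[N:2]2`, is a five-membered ring fused to the three-membered ring along C8-C3. C6 now bears its hydrogen and the silyl group on this ring, C3 bears the methyl group and no hydrogen, and C8 bears one hydrogen. All three carbons are drawn as defined stereocentres.

B3LYP-D3(BJ)/def2-SVP for energies, geometries and harmonic frequencies alike, ideal gases at 298.15 K and 1 atm each; in this class two molecules meet at the saddle point, and barriers count from the separated molecules. From electronic to Gibbs free energy a barrier adds three changes: zero-point energy, thermal enthalpy, and entropy times minus the temperature. In electronic energy 9.0 kcal/mol, in free energy 23.3 kcal/mol: this reaction's correction comes to +14.3 kcal/mol. By itself the entropy term is +13.7 kcal/mol: two molecules that moved freely are one unit at the saddle point, and that motion is now vibration. Over 641 counted reactions of the class: a median of +14.4 kcal/mol, +13.4 kcal/mol to +15.5 kcal/mol for four in five; here it lies inside that range. For a further reaction of the class: its electronic barrier plus 14.4 kcal/mol, margin 1.1 kcal/mol: enough in at least four of five counted reactions. Here: 23.4 kcal/mol by the sum, 23.3 kcal/mol by the calculation: 0.1 kcal/mol apart, inside the margin.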